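The ring in which the bonds change holds four atoms at the saddle point of `C[C@@H:6]([CH:1]=O)[CH2:2][NH2:3]>>C[CH:6]=[CH2:2].O=[CH:1][NH2:3]`: C1, C6, C2 and N3. What can be read from the drawing alone? In the reactant C6 carries a methyl group, the aldehyde carbon C1 and the methylene carbon C2, and the amino nitrogen N3 stands on C2. On the product side N3 stands on C1, and C6 and C2 share a double bond. So N3-C1 forms, C6-C1 breaks, C2-N3 breaks, and C6-C2 rises to a double bond. One molecule becomes two.

A drawing gives no height, though. The saddle point and the minima on both sides were optimised at B3LYP-D3(BJ)/def2-SVP, and every other level here is a single point on those structures. A careful reader has three things to ask. How high is the barrier at the level of the geometry? What sign does the reaction energy carry? And how far does each number differ from level to level, with the structures held as they are?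

The level is B3LYP-D3(BJ)/def2-SVP in the gas phase and the energies are given in electronic energy, unless something else is named; a barrier is counted from the minimum at the reactant end of the path. The climb to the saddle point comes out as a 58.5 kcal/mol barrier in electronic energy above the minimum at the reactant end of the path at B3LYP-D3(BJ)/def2-SVP in the gas phase. For the two ends of the path the calculation has a reaction energy in electronic energy between the minima at the two ends of the path at B3LYP-D3(BJ)/def2-SVP in the gas phase that comes to 0.5 kcal/mol.

The next question concerns the dispersion term. What does the barrier come to at B3LYP/def2-SVP, the single point that leaves this term out? That single point gives a 58.5 kcal/mol barrier in electronic energy above the minimum at the reactant end of the path at B3LYP/def2-SVP//B3LYP-D3(BJ)/def2-SVP in the gas phase. At B3LYP-D3(BJ)/def2-SVP, in electronic energy, the D3(BJ) dispersion term moves the barrier, counted from the minimum at the reactant end of the path, by 0.1 kcal/mol, which counts as about the same. It also brings a reaction energy in electronic energy between the minima at the two ends of the path at B3LYP/def2-SVP//B3LYP-D3(BJ)/def2-SVP in the gas phase that comes to -0.9 kcal/mol.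

Two levels remain, M06-2X/def2-TZVP and ωB97M-V/def2-TZVP, and each faces the same questions: what barrier, and what shift against the level of the geometry? Take them in turn, on the same saddle point. The first of the pair yields a 62.8 kcal/mol barrier in electronic energy above the minimum at the reactant end of the path at M06-2X/def2-TZVP//B3LYP-D3(BJ)/def2-SVP in the gas phase. Set against B3LYP-D3(BJ)/def2-SVP, M06-2X/def2-TZVP//B3LYP-D3(BJ)/def2-SVP raises the barrier, counted from the minimum at the reactant end of the path, by 4.3 kcal/mol, both in electronic energy in the gas phase. What of the two ends of the path? Here the calculation brings a reaction energy in electronic energy between the minima at the two ends of the path at M06-2X/def2-TZVP//B3LYP-D3(BJ)/def2-SVP in the gas phase that comes to 2.0 kcal/mol.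

And the second of the pair, what does it give for the same climb? It yields a 62.5 kcal/mol barrier in electronic energy above the minimum at the reactant end of the path at ωB97M-V/def2-TZVP//B3LYP-D3(BJ)/def2-SVP in the gas phase. Set against B3LYP-D3(BJ)/def2-SVP, ωB97M-V/def2-TZVP//B3LYP-D3(BJ)/def2-SVP raises the barrier, counted from the minimum at the reactant end of the path, by 4.1 kcal/mol, both in electronic energy in the gas phase. One question is left, the two ends of the path once again. This single point brings a reaction energy in electronic energy between the minima at the two ends of the path at ωB97M-V/def2-TZVP//B3LYP-D3(BJ)/def2-SVP in the gas phase that comes to 2.1 kcal/mol.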